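What happens between these two molecules, and how high is the barrier of the step?

Begin with the drawing and with what sits on the reacting atoms: `[BH3-:5][NH3+:6].CC/[CH:8]=[N:7]/C>>[BH2:5][NH2:6].CC[CH2:8][NH:7]C`. The left-hand molecule consists of boron and nitrogen and their hydrogens. Boron B5 bears three hydrogens, one of them named H5. Nitrogen N6, bonded to B5, also bears three hydrogens, one of them named H6. B5 carries a formal negative charge and N6 a formal positive one, so the molecule is neutral overall. The other reactant contains no ring. Its carbon C8 bears one hydrogen and an ethyl group, its nitrogen N7 bears a methyl group and no hydrogen, and a double bond joins C8 to N7.

The step drawn here, read from left to right, is a transfer of two hydrogens from an amine borane to an imine.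

Now follow the labels. H5 starts on boron and H6 starts on nitrogen, so the two hydrogens that react come from neighbouring atoms. The two bonds that break are B5-H5 and H6-N6. The two bonds that form are H5-C8 and H6-N7, and C8-N7 drops to a single bond. The ethyl group, the methyl group and the other two hydrogens on each of B5 and N6 take part in none of these bond changes.

The right-hand side shows two molecules. In the amine, C8 now bears two hydrogens and the ethyl group, and N7 bears a hydrogen and the methyl group. In the other product, B5 and N6 each bear two hydrogens, and the formal charges are gone.

In this class two molecules meet at the saddle point; level, geometries and harmonic frequencies: B3LYP-D3(BJ)/def2-SVP, gas phase; both barriers count from the separated molecules.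

The energy that vibrations keep at absolute zero, the zero-point energy, differs between starting point and saddle point: that difference is added.

This reaction's barrier: 5.6 kcal/mol in electronic energy, 4.3 kcal/mol with zero-point energy; the correction is -1.3 kcal/mol.

Over 49 counted reactions of the class: a median of -1.3 kcal/mol, -1.9 kcal/mol to -0.8 kcal/mol for four in five.

Among these reactions a correction of -1.3 kcal/mol brought the electronic barrier to the one with zero-point energy, within a margin of 0.6 kcal/mol, in at least four cases in five.

Here: 4.3 kcal/mol with the median correction, 4.3 kcal/mol by the calculation: 0.0 kcal/mol apart, inside the margin. This step's electronic barrier is better taken from ωB97M-V/def2-TZVP, which on the same geometries gives 12.7 kcal/mol.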